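`C[CH:6]=[O:8].C/[CH:4]=[CH:5]\N`

What do the drawn structures alone show? In both reactions the aldehyde `CC=O` meets an alkene that bears an amino group on C5. In `C[CH:6]=[O:8].C/[CH:4]=[CH:5]\N>>C[C@H:6]1[O:8][C@@H:5](N)[C@H:4]1C` a methyl group sits on C4, and in `C[CH:6]=[O:8].N/[CH:5]=[CH:4]\N>>C[C@@H:6]1[O:8][C@H:5](N)[C@@H:4]1N` an amino group takes its place. C6-C4 forms and O8-C5 forms, giving a ring of four atoms. The varied group stands on an atom that gains a bond.

What would one expect from that? The forecaster reasoned that the attack of C4 on C6 should decide the barrier. It reasoned that a methyl group on C4 would help that attack mildly. The forecaster thought that an amino group on C4 would push its electrons toward C5 and would pull inductively on C4 itself. It also expected the second amino group to hold on to the aldehyde oxygen in the starting complex, which should lengthen the climb. The amino member was expected to have the taller barrier, by a moderate gap.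

Which energies are meant has to be known now: what follows is electronic energy at ωB97M-V/def2-TZVP on geometries from B3LYP-D3(BJ)/def2-SVP in the gas phase wherever nothing else is named, with each barrier counted from the complex of the two partners. The calculation gives this result: the barrier in electronic energy above the complex of the two partners at ωB97M-V/def2-TZVP//B3LYP-D3(BJ)/def2-SVP in the gas phase of the amino member lies 2.6 kcal/mol below that of the methyl member. On the ranking, the blind forecast that the methyl member would have the lower barrier does not hold: the barrier in electronic energy above the complex of the two partners at ωB97M-V/def2-TZVP//B3LYP-D3(BJ)/def2-SVP in the gas phase for the amino member, 33.8 kcal/mol, is lower than that for the methyl member, 36.4 kcal/mol. On the size of the gap, the blind forecast of 3.0 kcal/mol for the gap by which the methyl member would lie below the other, both barriers taken in electronic energy above the complex of the two partners at ωB97M-V/def2-TZVP//B3LYP-D3(BJ)/def2-SVP in the gas phase, came out 5.6 kcal/mol too large.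

What does each transition state look like? One convention comes in here: by bond order is meant the Wiberg bond order in the IAO basis, by charge the IAO charge, at B3LYP-D3(BJ)/def2-SVP. The changed group stands on C4. How far has each new bond come? In the calculation C6-C4 is further along than O8-C5 at the transition state of the methyl member, and at the transition state of the amino member, O8-C5 is less advanced than C6-C4. How evenly do the bonds change? The calculation finds that the synchronicity at the transition state of the methyl member, 0.44, is larger than that at the transition state of the amino member, 0.31. What charge does the attacking carbon carry? According to the calculation, the charge on C4 at the transition state of the amino member, -0.07 e, is more positive than that at the transition state of the methyl member, -0.20 e. For its partner, the charge on C6 at the transition state of the methyl member, 0.21 e, is more positive than that at the transition state of the amino member, 0.18 e. For the oxygen, the charge on O8 at the transition state of the methyl member, -0.70 e, is more positive than that at the transition state of the amino member, -0.73 e. What stays alike? The calculation finds that the two members are about the same in the mean share of their change in bond order that the two forming bonds have made and the charge on C5, all at the transition state, and the transition state is central in both members. Where does each step end? The calculation finds that the reaction energy in electronic energy between the minima at the two ends of the path at ωB97M-V/def2-TZVP//B3LYP-D3(BJ)/def2-SVP in the gas phase for the amino member, -3.1 kcal/mol, is higher than that for the methyl member, -7.0 kcal/mol.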